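In `[N-:6]=[N+:3]=[O:2].COC(=O)C1=CC(=O)[CH:1]=[CH:5]C1=O>>COC(=O)C1=CC(=O)[C@@H:1]2[N:6]=[N:3][O:2][C@@H:5]2C1=O` the bonds O2-C5 and N6-C1 have to form; the drawing has no bond that breaks outright. As drawn, from left to right, this step is a 1,3-dipolar cycloaddition of nitrous oxide to an alkene. Nitrous oxide, `[N-:6]=[N+:3]=[O:2]`, is an open chain of three atoms with N3 in the middle: N6 carries the formal negative charge, N3 carries the formal positive charge, and O2 stands at the other end, doubly bonded to N3. The alkene partner, `COC(=O)C1=CC(=O)[CH:1]=[CH:5]C1=O`, is a benzoquinone with a methyl ester group on its six-membered ring. That ring holds two ketone carbonyl groups and two carbon-carbon double bonds. The double bond that reacts joins C1 and C5, and each of these carbons carries one hydrogen. The other double bond has the ester group on one of its carbons and a hydrogen on the other. C5 is joined to the carbonyl carbon whose other ring neighbour is the ester-bearing carbon; C1 is joined to the carbonyl carbon whose other ring neighbour is the hydrogen-bearing carbon. The oxygen end of the chain bonds to C5, and the nitrogen end bonds to C1. O2-N3 drops to a single bond, C5-C1 drops to a single bond, and the formal charges on N6 and N3 are gone. The product has a second ring running through C1, N6, N3, O2 and C5, fused to the six-membered ring, and it is drawn with C1 and C5 as stereocentres. No structure was relaxed in a solvent model: each such model acts on the gas-phase geometries as they are; as its zero a barrier has the separated molecules; every barrier here is an electronic energy at B3LYP-D3(BJ)/def2-SVP. The barrier of this step is 26.1 kcal/mol in a conductor-like polarizable continuum model of acetonitrile, 24.8 kcal/mol in the SMD (solvation model based on density) continuum model of acetonitrile, and the shift is -1.3 kcal/mol. With 284 steps of this class counted, eight of ten shifts lie from -1.9 kcal/mol to -1.2 kcal/mol, around a median of -1.5 kcal/mol; this step, itself counted, lies within that span. When a further step of the class is taken up, the barrier in the conductor-like model of acetonitrile less 1.5 kcal/mol serves as the estimate of the one in the SMD model of acetonitrile, the margin being 0.4 kcal/mol, the farthest that the span runs from its median; the margin tells how well the one model's barrier can stand in for the other's, nothing on either model's accuracy. On the present step 26.1 kcal/mol less 1.5 kcal/mol comes out at 24.6 kcal/mol; computed in the SMD model of acetonitrile, the barrier is 24.8 kcal/mol, a distance of 0.2 kcal/mol, inside the margin; without the 1.5 kcal/mol of the rule the gap is 1.3 kcal/mol.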